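The forecaster saw the structures, the bonds that change, the level and the medium. It saw no number of the calculation: no energy, no length, no bond order. I start from the same place. I write the step out: `C/[C:5]([CH3:10])=[CH:9]/[CH:2]=[CH:1]\[CH:8]=[CH:7]\F>>C[C:5](=[CH2:10])/[CH:9]=[CH:2]\[CH:1]=[CH:8]/[CH2:7]F`.

The step drawn here, read from left to right, is a [1,7]-sigmatropic hydrogen shift.

I take the left side and commit to what it shows. C5 carries two methyl groups. One of them is C10, and C10 holds H10. I walk the chain from there: C10, C5, C9, C2, C1, C8, C7. That makes seven carbons. The drawn double bonds are C5-C9, C2-C1 and C8-C7. Fluorine sits on C7.

Now the right side. C10 is a methylene end, double-bonded to C5. The drawn double bonds are now C10-C5, C9-C2 and C1-C8. C7 is a saturated carbon with fluorine and two hydrogens, and one of those hydrogens is the former H10. So H10-C10 breaks and H10-C7 forms. Those two bonds are the only ones made or broken as drawn. Each of the other carbons keeps its neighbours.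

That was all anybody could read off. Next comes the forecaster's reasoning, kept apart from anything computed. The forecaster pictured the chain coiling into a helix. It reasoned that the hydrogen would pass from one face of the pi system to the other. The hydrogen should sit close to the midpoint of its transfer, about equally distant from C10 and C7. Both partial bonds should be stretched beyond a normal carbon-hydrogen length. That would make the transition state central. The forecaster argued that the coiled geometry would cost free energy. It also reasoned that locking a flexible chain would add to that cost. From these two costs it inferred its barrier.

I turn to the calculation, and the scale comes with it: the level is ωB97M-V/def2-TZVP//B3LYP-D3(BJ)/def2-SVP in the gas phase and the energies are given in free energy (harmonic, 1 M), unless something else is named; a barrier is counted from the reactant at its lowest located minimum. I settle the two ends of the step before anything else. The step carries an 8.6 kcal/mol reaction energy in free energy (harmonic, 1 M) between the separate, relaxed molecules of the two sides at ωB97M-V/def2-TZVP//B3LYP-D3(BJ)/def2-SVP in the gas phase.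

How high is the pass between them? The calculation puts the climb at a 31.2 kcal/mol barrier in free energy (harmonic, 1 M) above the reactant at its lowest located minimum at ωB97M-V/def2-TZVP//B3LYP-D3(BJ)/def2-SVP in the gas phase. The blind forecast of 27.0 kcal/mol for the barrier in free energy (harmonic, 1 M) above the reactant at its lowest located minimum at ωB97M-V/def2-TZVP//B3LYP-D3(BJ)/def2-SVP in the gas phase came out 4.2 kcal/mol too low.

What sort of point is the top of that pass? The saddle point has a single imaginary frequency of 1457i cm-1. Good. One motion carries the system across, and I can look at the hydrogen.

I begin on the left of H10. The starting structure has H10-C10 at 1.11 Å at the reactant end of the path. At the saddle point I find H10-C10 at 1.38 Å at the transition state. The forecast of 1.40 Å for H10-C10 came out 0.02 Å too long, which counts as a hit.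

Now the other side of the hydrogen. The optimised saddle point has H10-C7 at 1.35 Å. The forecast of 1.42 Å for H10-C7 came out 0.07 Å too long, which counts as a hit. On the far side of the pass I read H10-C7 at 1.11 Å at the product end of the path.

Lengths are one measure. Bond orders are another, and charges go with them. Charges are IAO charges and bond orders are Wiberg bond orders in the IAO basis, at B3LYP-D3(BJ)/def2-SVP.

The two bonds to hydrogen come up again. The saddle point has H10-C10 with a bond order of 0.44 at the transition state and H10-C7 with a bond order of 0.47. I go on along the carbon chain, from C10 outward: C10-C5 with a bond order of 1.36, C5-C9 with a bond order of 1.39 and C9-C2 with a bond order of 1.44. The rest of the chain gives C2-C1 with a bond order of 1.39, C1-C8 with a bond order of 1.48 and C8-C7 with a bond order of 1.30.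

Now the three atoms at the centre of the event. For the migrating hydrogen I set 0.13 e on H10 at the reactant end of the path beside 0.15 e on H10 at the transition state. For the carbon it leaves I set -0.39 e on C10 at the reactant end of the path beside -0.34 e on C10 at the transition state. For the carbon that receives it I set 0.16 e on C7 at the reactant end of the path beside 0.10 e on C7 at the transition state.

How far have the two bonds come at the top? H10-C10 has covered 54% of the way to its product bond order, and H10-C7 has covered 51% of the way to its product bond order. On average the two forming and breaking bonds stand at 52% of their change in bond order. The calculation assigns a synchronicity of 0.97 at the transition state. Of the stretching of the two forming and breaking bonds in the imaginary mode, H10-C7 makes up 49%. Along the path the bonds change in one stage. At the transition state, H10-C10 and H10-C7 are about equally far along.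

One question remains: the look of the transition state. The blind forecast that the transition state would be central holds: this is a central transition state.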